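The structure to read is `c1(c(F)cc(c(c1)F)C(NCC)=O)-c1cc2c(cn1)[n:1]([CH:2]1[CH2:6][CH2:7][N:3](C(=O)OC(C)C)[CH2:4][CH2:5]1)nn2`. Start at the ethyl amide, whose carbonyl carbon sits on a benzene ring that carries fluorine atoms. Across that ring lies a pyridine fused to a triazole. N1 of the triazole bonds to C2 of a saturated ring, and across the ring from C2 stands N3, which carries the isopropyl carbamate. The moving part is that saturated ring, C6-C7-N3-C4-C5-C2. What happens here is a piperidine ring leaving its chair. In the chair, N1 on C2 is equatorial. The source of both geometries and energies is the neural network potential OrbMol v2.

The forecaster began at the carbamate on N3, reasoning that sharing of the nitrogen's electrons with the carbonyl held that atom almost planar and left the ring somewhat flattened at that end. It judged the torsions about the nitrogen-carbon bonds softer than those in cyclohexane and saw fewer axial hydrogen contacts around N3, and it therefore took the familiar carbocyclic values for the barrier and the twist-boat and lowered both a little. It then turned to the fused triazolopyridine on C2, reasoning that this group lay far from the carbamate, met no strong clash with it in the chair, and could take a pseudo-equatorial position in a twist-boat, free of any contact across the ring with N3. Rotation about C2-N1, it supposed, might let the group adjust and touch the ring hydrogens a little, and the substituent was taken to add little strain. The isopropyl carbamate was thought to stay in one plane with C4, N3 and C7, its strain against neighbouring hydrogens changing only modestly, and the distant fluorinated aryl amide was treated as a spectator. The forecaster finally placed the transition state at a half-chair-like form with eclipsing around C5-C2-C6, away from the nitrogen, and took the product to be a twist-boat lying some way above the chair.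

What did the calculation find? The two minima are a chair and a boat-like form. Barriers count from the starting minimum, as gas-phase electronic energy, save where noted. The path crosses a saddle point 7.8 kcal/mol above the start in electronic energy, and the same crossing carries a free energy barrier of 7.9 kcal/mol at 298 K (low modes after Grimme). The barrier belongs to a single initial conformer. Counted from the start, the final form is 4.6 kcal/mol higher in electronic energy. The free energy of the step at 298 K comes to 4.4 kcal/mol. The step stops before the other chair, which was not calculated. The step also carries 3.2 kcal/mol in electronic energy for the reverse step. At the transition state the ring's puckering amplitude comes to 0.60 Å; it is 0.56 Å in the chair and 0.75 Å in the boat-like form. The angle sum at N3 reads 360° at the transition state, against about 360° in the chair and about 360° in the boat-like form. The potential was built to copy ωB97M-V with def2-TZVPD. Turning to the verdicts, on the barrier in electronic energy the forecaster said 9.8 kcal/mol, which is 2.0 kcal/mol too high. For the end minus the start in electronic energy the forecast stood at 4.7 kcal/mol, 0.1 kcal/mol too high.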